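What can be read off the drawings alone? In `C[CH2:9][N:6]=[CH2:1]` a saturated carbon, C9, and an imine carbon, C1, flank the nitrogen N6. C9 carries H9 and C1 carries H1. The reaction is `C[CH2:9][N:6]=[CH2:1]>>C[CH:9]=[N+:6]=[CH-:1].[H][H]`: C9-H9 breaks, C1-H1 breaks, and H1-H9 forms as the new bond of dihydrogen, the five reacting atoms making a ring at the transition state. The second member, `N[CH2:9][N:6]=[CH2:1]`, has an amino group on C9 where the other has a methyl group. The changed group therefore sits directly on an atom that gives up a bond.

What would that change do? The forecaster reasoned that H9 would leave with hydridic character and H1 as the proton-like partner. It reasoned that the electron deficiency would then develop on C9. The forecaster argued that the amino lone pair should weaken C9-H9 in the reactant and should stabilise the emerging positive charge beside N6. A methyl group was expected to offer only a small part of either effect. The amino member was therefore expected to have the lower barrier, with a clear gap.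

An energy is needed now, and its convention comes with it: unless something else is named, an energy here is an electronic energy at ωB97M-V/def2-TZVP on geometries from B3LYP-D3(BJ)/def2-SVP in the gas phase, and a barrier is counted from the minimum at the reactant end of the path. On the two barriers: the blind forecast that the amino member would have the lower barrier holds: the barrier in electronic energy above the minimum at the reactant end of the path at ωB97M-V/def2-TZVP//B3LYP-D3(BJ)/def2-SVP in the gas phase for the methyl member, 78.2 kcal/mol, is higher than that for the amino member, 70.9 kcal/mol. The calculation gives the difference directly: the barrier in electronic energy above the minimum at the reactant end of the path at ωB97M-V/def2-TZVP//B3LYP-D3(BJ)/def2-SVP in the gas phase of the amino member lies 7.3 kcal/mol below that of the methyl member. On the size of that gap: the blind forecast of 6.0 kcal/mol for the gap by which the amino member would lie below the other, both barriers taken in electronic energy above the minimum at the reactant end of the path at ωB97M-V/def2-TZVP//B3LYP-D3(BJ)/def2-SVP in the gas phase, came out 1.3 kcal/mol too small, which counts as a hit.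

What has to be known about the two transition states? The group stands on C9. The bond to ask about at once is C9-H9, where the calculation gives that C9-H9 at the transition state of the methyl member, 1.80 Å, is shorter than that bond at the transition state of the amino member, 1.89 Å. For the new bond of dihydrogen, H1-H9 at the transition state of the methyl member, 0.90 Å, and that bond at the transition state of the amino member, 0.91 Å, are about the same.

Is there charge on the atoms in question? A convention is due here: by bond order is meant the Wiberg bond order in the IAO basis, by charge the IAO charge, at B3LYP-D3(BJ)/def2-SVP. On the substituted carbon, the charge on C9 at the transition state of the methyl member, -0.05 e, is more negative than that at the transition state of the amino member, 0.07 e. On the hydrogen that leaves it, the charge on H9 at the transition state of the amino member, -0.13 e, is more negative than that at the transition state of the methyl member, -0.07 e. At the other end of the ring, the charge on C1 at the transition state of the methyl member, -0.13 e, is more positive than that at the transition state of the amino member, -0.17 e, and the charge on H1 at the transition state of the methyl member, 0.01 e, is more negative than that at the transition state of the amino member, 0.04 e.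

Where along the path do these saddle points lie? By the calculation, the transition state is late in both members. As for where each step ends, the reaction energy in electronic energy between the minima at the two ends of the path at ωB97M-V/def2-TZVP//B3LYP-D3(BJ)/def2-SVP in the gas phase for the methyl member, 61.1 kcal/mol, is higher than that for the amino member, 56.7 kcal/mol.

One bond is left, on the carbon remote from the changed group. Which C1-H1 distance goes with which barrier?

In this pair the lower barrier in electronic energy above the minimum at the reactant end of the path at ωB97M-V/def2-TZVP//B3LYP-D3(BJ)/def2-SVP in the gas phase goes with the shorter C1-H1 distance at the transition state.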